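`C/[N:2]=[C:6](\C#N)[CH:9]=[C:5](C)[CH3:4]>>C[NH:2]/[C:6](C#N)=[CH:9]\[C:5](C)=[CH2:4]`

`COC/[C:6](=[N:2]\C)[CH:9]=[C:5](C)[CH3:4]>>COC/[C:6]([NH:2]C)=[CH:9]/[C:5](C)=[CH2:4]`

Read from left to right, both reactions drawn here are of one class: each is a [1,5] sigmatropic shift of hydrogen from a methyl group, cis to the imine carbon and facing the lone pair of nitrogen, to the nitrogen of a 1-azadiene, giving a dienamine.

The cyano member and the methoxymethyl member share one reacting skeleton. N2 carries a methyl group and is double-bonded to C6; C6 is singly bonded to C9, and C9 is double-bonded to C5. C5 bears two methyl groups, and C4 is the carbon of one of them, with H4 among its hydrogens. In both reactions the bond H4-N2 forms and the bond H4-C4 breaks. C4-C5 rises to a double bond, C9-C6 rises to a double bond, C5-C9 drops to a single bond and C6-N2 drops to a single bond. The one group that is changed stands on C6. In the cyano member it is a cyano group, attached through its carbon, which is triply bonded to nitrogen. In the methoxymethyl member it is a methoxymethyl group, attached through a methylene carbon that carries the methoxy oxygen. C6 forms and breaks no bond as drawn, and it is bonded directly to N2, the atom that takes up H4. Each product is a dienamine: N2 holds its methyl group, the former H4 and C6, and the chain ends in C4 as a methylene carbon on C5.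

Either member's barrier starts from the reactant at its lowest located minimum; no lower barrier is named where the two lie within 1.0 kcal/mol; the kind of energy and the level stay the same throughout: electronic energy, at B3LYP-D3(BJ)/def2-SVP; one set of geometries, from the gas phase, serves both media.

The barriers in the gas phase are 25.0 kcal/mol for the cyano member and 22.7 kcal/mol for the methoxymethyl member; the methoxymethyl member's is the lower by 2.3 kcal/mol.

For the cyano member the barrier in a conductor-like polarizable continuum model of toluene is 25.1 kcal/mol, for the methoxymethyl member it is 23.2 kcal/mol: the methoxymethyl member has the lower barrier, by 1.9 kcal/mol.

With the change of medium the cyano member's barrier moves by +0.1 kcal/mol and the methoxymethyl member's by +0.5 kcal/mol; taken as the methoxymethyl member's barrier less the cyano member's, the gap is -2.3 kcal/mol in the gas phase and -1.9 kcal/mol in the conductor-like model of toluene, a move of 0.4 kcal/mol.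

With 163 pairs of 135 reactions of this class counted, a barrier's move has a median size of 0.2 kcal/mol, a gap's move one of 0.2 kcal/mol, and eight of ten gaps move by no more than 0.6 kcal/mol; the order that is called in the gas phase, in 91 pairs, stands in the conductor-like model of toluene in 86, is turned round in none and is too close to call in 5; the class's count takes in this pair too.

As for a further pair of this class, what the gap is in the gas phase serves as the estimate in the conductor-like model of toluene, and eight of ten stay within 0.6 kcal/mol of that; a barrier by itself moves by 0.2 kcal/mol in the median, no further than a gap (0.2 kcal/mol); what is counted is what the change of medium does to a pair's gap, not the error of the continuum model.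

Here the gap moves by 0.4 kcal/mol, which is within the allowance of 0.6 kcal/mol; and the order stands: the lower barrier is the methoxymethyl member's in the gas phase and in the conductor-like model of toluene.

How often such an estimate holds was counted on some computed cases of the class; for further cases it may hold less often.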